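Student: Which bonds have to be made and broken in `[F:7][C:5][F:4].Fc1cccc([C:9]#[C:8]C(F)(F)F)c1>>Fc1cccc([C:9]2=[C:8](C(F)(F)F)[C@@:5]2([F:7])[F:4])c1`?

Tutor: Two bonds have to be made, C5-C9 and C5-C8, and the drawing has none to break. The step drawn here, read from left to right, is an addition of a singlet carbene to an alkyne (a cyclopropene forms).

The carbene is difluorocarbene, `[F:7][C:5][F:4]`: a single carbon, C5, bonded to F7 and F4 and to nothing else, with no formal charge drawn on it. The alkyne partner is `Fc1cccc([C:9]#[C:8]C(F)(F)F)c1`, in which C9 and C8 are the triply bonded pair. C9 carries a benzene ring, and that ring bears one fluorine meta to the carbon attached to C9. C8 carries a trifluoromethyl group. Neither alkyne carbon bears a hydrogen, and each has one substituent beyond its partner in the triple bond.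

The product is `Fc1cccc([C:9]2=[C:8](C(F)(F)F)[C:5]2([F:7])[F:4])c1`, and it holds a three-membered ring. C5 now has four bonds, to F7, F4, C8 and C9. C9-C8 is drawn as a triple bond in the alkyne and as a double bond in the product. In the product, C9 is bonded to C8, to C5 and to its benzene ring carbon, while C8 is bonded to C9, to C5 and to the carbon of the trifluoromethyl group.

Nothing was optimised in a solvent model: the gas-phase geometries are kept, and the energy in such a model is computed on them as they are; every barrier here is an electronic energy at B3LYP-D3(BJ)/def2-SVP; each barrier stands above the separated molecules. This step has a barrier of 7.5 kcal/mol in a conductor-like polarizable continuum model of acetonitrile and one of 5.9 kcal/mol in the SMD (solvation model based on density) continuum model of acetonitrile, and the shift is -1.6 kcal/mol. Taking the 95 counted steps of the class together, eight of ten shifts lie from -2.2 kcal/mol to -1.3 kcal/mol, around a median of -1.9 kcal/mol; this step belongs to those counted and lies within that span. Should a further step of the class come up, to get the barrier in the SMD model of acetonitrile, take 1.9 kcal/mol off the one in the conductor-like model of acetonitrile, plus or minus 0.6 kcal/mol, the farthest that the span runs from its median; no error of a continuum model is in that margin, only the spread of the shift. Taking this step as the case, 7.5 kcal/mol less 1.9 kcal/mol is 5.6 kcal/mol; the calculation in the SMD model of acetonitrile gives 5.9 kcal/mol; the two lie 0.3 kcal/mol apart, inside the margin; with nothing taken off the gap would be 1.6 kcal/mol. On the same geometries the more reliable ωB97M-V/def2-TZVP puts this step's gas-phase barrier 7.3 kcal/mol higher than B3LYP-D3(BJ)/def2-SVP does.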